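A: One look at `CC(C)(C)O[C:5]1=[CH:2][C@H:1](C)[N:3]=[N:9][CH2:7]1>>CC(C)(C)O[C:5](/[CH:2]=[CH:1]/C)=[CH2:7].[N:9]#[N:3]`. The forecaster's first thought was that this six-membered ring should throw out its two nitrogens as one molecule.

B: Read me the ring before we go on. What is bonded to what?

A: C1 carries the methyl group and C7 is a methylene. Each of these two saturated carbons is bonded to one nitrogen of the azo unit, C1 to N3 and C7 to N9. Between them lies the C2-C5 double bond, and C5 carries the tert-butoxy group. Going across the arrow, C1-N3 and C7-N9 break, C1-C2 and C5-C7 rise to double bonds, C2-C5 drops to a single bond, and N9-N3 ends as the triple bond of dinitrogen.

The step drawn here, read from left to right, is a retro-Diels-Alder loss of dinitrogen from a 3,6-dihydropyridazine to a diene.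

B: Starting from the structures alone, what did the forecaster make of the driving force?

A: The forecaster reasoned that the dinitrogen triple bond and the conjugated diene should both be very stable. The forecaster concluded that the step should release a great deal of energy. The transition state should therefore come early. Both breaking bonds should then be only moderately stretched.

B: And how did it get to a height for the barrier?

A: The forecaster argued that the new conjugation and an unusually good leaving group should keep the barrier down. The forecaster expected the tert-butoxy group on C5 to lower it somewhat further, as a donor into the developing diene. The forecaster thought the methyl on C1 would stabilize the partial radical or allylic character developing at that carbon.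

B: Did it tell the two breaking bonds apart?

A: The forecaster judged that C1, a secondary carbon, should lose its nitrogen a little more readily than the unsubstituted methylene. The forecaster expected C1-N3 to be slightly the longer of the two at the transition state.

B: Then let us turn to the calculation. What do we count the energies against?

A: Energies are given in electronic energy at ωB97M-V/def2-TZVP//B3LYP-D3(BJ)/def2-SVP in the gas phase, unless something else is named, and a barrier is counted from the reactant at its lowest located minimum.

B: How much does the whole step release?

A: The two sides of the arrow are separated by a -37.8 kcal/mol reaction energy in electronic energy between the separate, relaxed molecules of the two sides at ωB97M-V/def2-TZVP//B3LYP-D3(BJ)/def2-SVP in the gas phase.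

B: And how high is the climb on the way there?

A: The calculation finds a barrier of 11.8 kcal/mol in electronic energy above the reactant at its lowest located minimum at ωB97M-V/def2-TZVP//B3LYP-D3(BJ)/def2-SVP in the gas phase. The blind forecast of 24.0 kcal/mol for the barrier in electronic energy above the reactant at its lowest located minimum at ωB97M-V/def2-TZVP//B3LYP-D3(BJ)/def2-SVP in the gas phase was 12.2 kcal/mol too high.

B: Now the geometry. What are the starting values for the two bonds that break?

A: The ring starts out with a C1-N3 distance of 1.52 Å at the reactant end of the path and a C7-N9 distance of 1.50 Å.

B: What does the saddle point do to the bond at the methyl-bearing carbon?

A: The optimised structure has a C1-N3 distance of 1.84 Å at the transition state. The forecast of 2.10 Å for C1-N3 was 0.26 Å too long.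

B: And the bond at the methylene end?

A: In the same structure we find a C7-N9 distance of 1.82 Å. The forecast of 2.02 Å for C7-N9 was 0.20 Å too long.

B: Does the path pause anywhere on its way?

A: Along the path the bonds change in one stage, and along the path C1-N3 and C7-N9 change together.

B: How do the two cleavages compare at the top of the climb?

A: The charges are IAO charges and the bond orders are of Wiberg's kind, in the IAO basis, at B3LYP-D3(BJ)/def2-SVP. The breaking bonds stand with a C1-N3 bond order of 0.57 at the transition state and a C7-N9 bond order of 0.61, and the whole set of changes comes with a synchronicity of 0.97 at the transition state. At the transition state, C1-N3 and C7-N9 are about equally far along.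

B: What about the bonds that stay in place?

A: The nitrogen pair has an N9-N3 bond order of 2.34 at the transition state. The carbon chain has a C1-C2 bond order of 1.26, a C5-C7 bond order of 1.23 and a C2-C5 bond order of 1.52.

B: Then how far along is the step at that point?

A: In terms of the bond orders, C1-N3 has covered 39% of the way to its product bond order, and C7-N9 has covered 37% of the way to its product bond order. On average the two breaking bonds stand at 38% of their change in bond order. The blind forecast that the transition state would be early holds: the saddle point is early.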